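What exactly changes when this isocyanide becomes a nitrile, and how should its barrier be read?

Look at the groups around the reacting atoms in `CN(C)C(=O)c1cccc[c:4]1[N+:1]#[C-:5]>>CN(C)C(=O)c1cccc[c:4]1[C:5]#[N:1]`: a benzene ring carries an isocyanide group on C4 and a dimethylamide group on the ring carbon right beside it. As drawn, from left to right, this step is a rearrangement of an isocyanide to a nitrile.

Take the left-hand side piece by piece. C4 is a ring carbon, and its substituent is attached through N1. N1 is joined to C5 by a triple bond, and C5 is the terminal atom of the group, bound to nothing further. The drawing puts a formal positive charge on N1 and a formal negative charge on C5. The neighbouring ring carbon, directly bonded to C4, bears the carbonyl carbon of the dimethylamide group; that carbon has its oxygen and an amide nitrogen with two methyl groups. Neither C4 nor this neighbour has a hydrogen, and the other four ring carbons bear one hydrogen each.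

Both sides of the arrow contain the same atoms: one molecule stands on the left and one on the right. Two bonds change, and C4 is an end of both. C4-N1 breaks. C4-C5 forms. The dimethylamide group and the four ring hydrogens are drawn alike on the two sides, and the link between N1 and C5 is drawn as a triple bond on both. What is new in the product is the attachment to the ring: C4 bears C5 in place of N1, and N1 is the terminal atom of a cyano group, with the formal charges gone.

B3LYP-D3(BJ)/def2-SVP, gas phase, for energies, geometries and harmonic frequencies alike; in this class one molecule passes through the saddle point, and both barriers count from the reactant at its lowest located minimum. Added here is the change in zero-point energy, the energy that a molecule's vibrations keep even at absolute zero. The barrier goes from 42.7 kcal/mol in electronic energy to 40.9 kcal/mol with zero-point energy: by -1.8 kcal/mol. In the 192 reactions counted for this class the median correction is -1.6 kcal/mol, four in five from -1.8 kcal/mol to -1.6 kcal/mol. Taking 1.6 kcal/mol off the electronic barrier of each of these reactions gave the one with zero-point energy to within 0.2 kcal/mol in at least four cases in five: the margin to keep. 42.7 kcal/mol less 1.6 kcal/mol leaves 41.1 kcal/mol; computed: 40.9 kcal/mol; the gap, 0.2 kcal/mol, lies inside the margin.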